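`O=[C:9]1[CH2:5]/[C:2](=C\c2ncco2)[O:8]1`

Bonds to break: C5-C9 and O8-C2, in `O=[C:9]1[CH2:5]/[C:2](=C\c2ncco2)[O:8]1>>O=[C:9]=[O:8].C(c1ncco1)=[C:2]=[CH2:5]`. No new pair of atoms gets joined.

The step drawn here, read from left to right, is a loss of carbon dioxide from a 4-alkylidene beta-lactone to an allene.

The reactant is a four-membered ring of C9, C5, C2 and O8. C9 is the lactone carbonyl carbon: it bears its exocyclic oxygen through a double bond and is joined to C5 and to the ring oxygen O8. C5 is a methylene carbon with two hydrogens, joined to C9 and C2. C2 bears O8 in the ring and, outside it, a double bond to a methine carbon. That methine carries an oxazole ring, attached through the ring carbon between its oxygen and its nitrogen. The two bonds that break are ring bonds and share no atom. In the products, C5-C2 rises to a double bond, making C2 the central allene carbon and C5 its methylene end. C9-O8 rises to a double bond as well, and C9 now bears two double bonds to oxygen and nothing else.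

Counted from the reactant at its lowest located minimum: electronic energies, gas phase, geometries from B3LYP-D3(BJ)/def2-SVP throughout. This step's barrier is 58.0 kcal/mol at M06-2X/def2-TZVP and 56.7 kcal/mol at ωB97M-V/def2-TZVP: it moves by -1.3 kcal/mol. For that change the class's median is -1.1 kcal/mol over 60 steps computed alike; eight of ten lie between -1.4 kcal/mol and -0.7 kcal/mol; this step lies inside that span. Take the barrier at M06-2X/def2-TZVP of a next step computed alike and add the median of its class; the barrier at ωB97M-V/def2-TZVP should lie within 0.4 kcal/mol of that: in the class itself that held for eight of ten or more of the steps. Two distances for this step: 1.3 kcal/mol between its barriers at M06-2X/def2-TZVP and at ωB97M-V/def2-TZVP as they stand, 0.2 kcal/mol once the median is added (56.9 kcal/mol): the latter is within the allowance. This step is itself among the 60 steps counted.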